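Start with the groups on the reacting atoms of the step `C/[N:7]=[C:4](C)/[C:1](C)=[C:2](\N)O>>C[N:7]1[C:4](C)=[C:1](C)[C:2]1(N)O`: N7 carries a methyl group, C4 and C1 each carry a methyl group as well, and C2 carries an amino group and a hydroxyl group. Steps of two public data sets, computed anew, with the same pattern of forming, breaking and order-changing bonds between the same elements make up its class. The reactant is a single open-chain molecule with no ring and no formal charge. Its reacting chain runs N7, C4, C1, C2, with a double bond between N7 and C4, a single bond between C4 and C1, and a double bond between C1 and C2. N7 is the nitrogen of the carbon-nitrogen double bond, and its methyl group is its other neighbour, so it bears no hydrogen. C4 has three neighbours: N7, C1 and its methyl group. C1 also has three: C4, C2 and its methyl group. C2, at the other end of the chain, has C1, the amino nitrogen and the hydroxyl oxygen, so no carbon substituent stands on it. The two ends of the chain, N7 and C2, are the atoms that meet in this step. C2-N7 forms as a new bond, and that closes the chain on itself. C2-C1 drops to a single bond, C4-N7 drops to a single bond, and C4-C1 rises to a double bond. No bond breaks outright, no atom leaves, and the amino and hydroxyl groups keep their hydrogens. At the saddle point the reacting atoms form a ring of four atoms. The product has a four-membered ring containing nitrogen, with its one double bond between C4 and C1; N7 now bears its methyl group and two ring carbons, and C2 is a saturated ring carbon holding the amino and hydroxyl groups. Barriers from the minimum at the reactant end of the path, in electronic energy, in the gas phase, on geometries optimised at B3LYP-D3(BJ)/def2-SVP. 39.4 kcal/mol at M06-2X/def2-TZVP, 37.2 kcal/mol at ωB97M-V/def2-TZVP: this step's barrier moves by -2.2 kcal/mol between the two. That move has a median of -1.6 kcal/mol in its class (261 steps computed alike) and runs from -2.2 kcal/mol to -1.2 kcal/mol in eight of ten: this step lies at the lower edge of that span. The barrier at M06-2X/def2-TZVP with the class's median added came within 0.6 kcal/mol of the barrier at ωB97M-V/def2-TZVP in eight of ten or more of these steps: allow for as much on a next step of the class. On this step itself 39.4 kcal/mol with the median added gives 37.8 kcal/mol, 0.6 kcal/mol from the 37.2 kcal/mol at ωB97M-V/def2-TZVP: within that allowance; with nothing added the two barriers lie 2.2 kcal/mol apart; this step is itself among the 261 steps counted.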